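Start with what sits on the reacting atoms in `C/[N+:6]([O-:1])=[CH:4]/C1CC1.C/[CH:7]=[CH:9]\OC(F)(F)F>>C[N:6]1[O:1][C@H:7](C)[C@H:9](OC(F)(F)F)[C@H:4]1C1CC1`. In the first partner, C4 carries a cyclopropyl group and a double bond to N6. N6 carries a methyl group and O1. In the second partner, C7 carries a methyl group and C9 carries the trifluoromethoxy group, and the two carbons share a double bond. Two bonds form: C4-C9 and O1-C7. C9-C7 drops to a single bond, and C4-N6 drops to a single bond. The product, `C[C@H]1ON(C)[C@H](C2CC2)[C@H]1OC(F)(F)F`, holds a ring of five atoms.

As drawn, from left to right, this step is a 1,3-dipolar cycloaddition of a nitrone to an alkene.

The forecaster reasoned that the trifluoromethyl group should mute the oxygen's donating power toward the double bond. It thought the cyclopropyl group would get in the way at C4. The forecaster argued that joining O1 to C7 and C4 to C9 should work against the alkene's electronic preference and should cost extra. It expected the cis pair on the alkene to add to that cost. The forecaster concluded that the barrier should come out above that of a simple nitrone adding to a terminal alkene. The forecaster reasoned that swapping two pi bonds for two single bonds should release energy clearly, and that the weak nitrogen-oxygen link and the lost nitrone conjugation would keep the gain below that of an all-carbon case.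

Now for real numbers, where unless something else is named, an energy here is an electronic energy at ωB97M-V/def2-TZVP on geometries from B3LYP-D3(BJ)/def2-SVP in the gas phase and a barrier is counted from the separated molecules. The calculation gives this step a barrier that comes to 14.7 kcal/mol in electronic energy above the separated molecules at ωB97M-V/def2-TZVP//B3LYP-D3(BJ)/def2-SVP in the gas phase. The blind forecast of 19.5 kcal/mol for the barrier in electronic energy above the separated molecules at ωB97M-V/def2-TZVP//B3LYP-D3(BJ)/def2-SVP in the gas phase lies 4.8 kcal/mol over the calculated value.

The two partners also sit together as a complex at the reactant end of the path. That starting point gives a barrier that comes to 22.0 kcal/mol in electronic energy above the complex of the two partners at ωB97M-V/def2-TZVP//B3LYP-D3(BJ)/def2-SVP in the gas phase. How far apart do the two zeros lie? Counted from the complex of the two partners the barrier in electronic energy at B3LYP-D3(BJ)/def2-SVP in the gas phase is 10.3 kcal/mol higher than counted from the separated molecules. One caution: in a basis of this size each partner borrows the other's basis functions once the two are close, which lowers the complex and the transition state by a few kcal/mol against the separated molecules (basis-set superposition).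

Now hold the geometries fixed and change only the method. The barrier in electronic energy above the separated molecules in the gas phase, always with the saddle point and the minima on both sides as optimised at B3LYP-D3(BJ)/def2-SVP, comes to 9.5 kcal/mol at B3LYP-D3(BJ)/def2-SVP, 11.3 kcal/mol at ωB97X-D/def2-SVP, 17.5 kcal/mol at ωB97X-D/def2-TZVP and 14.7 kcal/mol at ωB97M-V/def2-TZVP. Set against the starting method, going from B3LYP-D3(BJ)/def2-SVP to ωB97X-D/def2-SVP//B3LYP-D3(BJ)/def2-SVP, in electronic energy in the gas phase, raises the barrier, counted from the separated molecules, by 1.8 kcal/mol. In the same way, going from B3LYP-D3(BJ)/def2-SVP to ωB97X-D/def2-TZVP//B3LYP-D3(BJ)/def2-SVP, in electronic energy in the gas phase, raises the barrier, counted from the separated molecules, by 8.0 kcal/mol.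

That leaves where the step leads. The path shows a -25.4 kcal/mol reaction energy in electronic energy between the minima at the two ends of the path at ωB97M-V/def2-TZVP//B3LYP-D3(BJ)/def2-SVP in the gas phase. The same path shows a -18.5 kcal/mol reaction energy in electronic energy between the minima at the two ends of the path at B3LYP-D3(BJ)/def2-SVP in the gas phase. The two sides show a -36.4 kcal/mol reaction energy in electronic energy between the separate, relaxed molecules of the two sides at ωB97M-V/def2-TZVP//B3LYP-D3(BJ)/def2-SVP in the gas phase. The blind forecast of -28.0 kcal/mol for the reaction energy in electronic energy between the separate, relaxed molecules of the two sides at ωB97M-V/def2-TZVP//B3LYP-D3(BJ)/def2-SVP in the gas phase lies 8.4 kcal/mol over the calculated value.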